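`CC(=O)c1cccc([C:7]#[N+:1][S-:4])c1.Cl[C:9]#[CH:5]`

The bonds to make are C7-C9 and S4-C5, and the whole change is drawn here: `CC(=O)c1cccc([C:7]#[N+:1][S-:4])c1.Cl[C:9]#[CH:5]>>CC(=O)c1cccc(-[c:7]2[n:1][s:4][cH:5][c:9]2Cl)c1`. As drawn, from left to right, this step is a 1,3-dipolar cycloaddition of a nitrile sulfide to an alkyne. Nothing has to break outright, and no atom leaves either molecule. What gives way is two triple bonds. C7-N1 is drawn triple in the nitrile sulfide and C9-C5 is drawn triple in the alkyne, and in the product each of them is a ring bond. The nitrile sulfide is a chain of three atoms, C7, N1 and S4, hung on a benzene ring. C7 is the carbon attached to that ring, N1 carries a formal positive charge and S4 a formal negative charge. The benzene ring has a second substituent, an acetyl group, meta to C7. That ketone takes no part in the drawn change and stays on the ring from start to finish. The alkyne is chloroacetylene, and its two ends differ: C9 bears the chlorine and C5 bears a hydrogen. The two ends of the three-atom chain differ as well, with carbon at C7 and sulfur at S4. The drawing pairs them one way: the chlorine-bearing C9 goes to the aryl-bearing C7, and the hydrogen-bearing C5 goes to S4. The product has a new five-membered ring made of C7, N1, S4, C5 and C9, with one nitrogen, one sulfur and three carbons. In it C7 bears the acetylphenyl group, C9 the chlorine and C5 the hydrogen, while N1 and S4, now uncharged, stay bonded to each other. Geometries from B3LYP-D3(BJ)/def2-SVP; on them electronic energies in the gas phase, barriers from the separated molecules. This step's barrier reads 7.7 kcal/mol at B3LYP-D3(BJ)/def2-SVP and 10.2 kcal/mol at B3LYP-D3(BJ)/def2-TZVP, a move by +2.5 kcal/mol. In its class, 298 steps computed alike, the same change comes to +2.4 kcal/mol in the median and to between +1.8 kcal/mol and +3.4 kcal/mol in eight of ten: this step lies inside that span. A next step of this class computed alike: its barrier at B3LYP-D3(BJ)/def2-SVP plus the class's median, give or take 1.0 kcal/mol, is what to expect at B3LYP-D3(BJ)/def2-TZVP: it held in eight of ten or more of these steps. Held against this step: the sum, 10.1 kcal/mol, lies 0.1 kcal/mol from the barrier at B3LYP-D3(BJ)/def2-TZVP, 10.2 kcal/mol: inside the allowance.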